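On the left of `C[SiH:8](C)[O:4]/[CH:6]=[CH:7]\[CH:1]=[N:2]\c1ccncc1>>C[SiH:8](C)[N:2](c1ccncc1)/[CH:1]=[CH:7]\[CH:6]=[O:4]`, a dimethylsilyl group sits on oxygen O4, and a pyridine ring sits on the imine nitrogen N2. The step drawn here, read from left to right, is a 1,5-shift of a silyl group from oxygen to nitrogen.

The reactant is `C[SiH:8](C)[O:4]/[CH:6]=[CH:7]\[CH:1]=[N:2]\c1ccncc1`, and a chain of three carbons links the two reacting heteroatoms. O4 is bonded to C6, C6 is double-bonded to C7, C7 is single-bonded to C1, and C1 is double-bonded to N2. Each of C6, C7 and C1 carries one hydrogen. The double bond between C6 and C7 is drawn with O4 and C1 on the same side, and the imine is drawn with the pyridine ring on the side opposite C7.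

The silicon, Si8, carries two methyl groups and one hydrogen, and its fourth bond goes to O4. N2 carries no hydrogen: its partners are C1 and the pyridine ring. That ring has six members, one of them a ring nitrogen, and it is joined to N2 through the carbon para to that ring nitrogen. It is drawn the same on both sides of the arrow.

Reading across the arrow, one bond forms and one breaks: N2-Si8 forms and O4-Si8 breaks. Four bonds of the chain change as well. C1-C7 rises to a double bond and C6-O4 rises to a double bond, while N2-C1 drops to a single bond and C7-C6 drops to a single bond.

The product is `C[SiH:8](C)[N:2](/[CH:1]=[CH:7]\[CH:6]=[O:4])c1ccncc1`. N2 is now an amine nitrogen bearing the silyl group, C1 and the pyridine ring, and C6 is now an aldehyde carbon.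

In this class one molecule passes through the saddle point; level, geometries and harmonic frequencies: B3LYP-D3(BJ)/def2-SVP; an ideal gas, 298.15 K, 1 atm; barriers count from the reactant at its lowest located minimum. Added here are the changes in zero-point energy and thermal enthalpy and the entropy term, which is minus the temperature times the change in entropy. This reaction's barrier: 8.1 kcal/mol in electronic energy, 10.0 kcal/mol in free energy; the correction is +1.9 kcal/mol. By itself the entropy term is +2.4 kcal/mol: on one molecule's way to the saddle point, translation and nearly all rotation stay as they were. 46 reactions of the class are counted: their median correction is +2.3 kcal/mol, and four of five run from +1.7 kcal/mol to +3.6 kcal/mol; here it lies inside that range. A margin of 1.3 kcal/mol around the electronic barrier plus 2.3 kcal/mol took in at least four in five of these reactions: keep it for a further reaction. Here: 10.4 kcal/mol by the sum, 10.0 kcal/mol by the calculation: 0.4 kcal/mol apart, inside the margin.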